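Do the two new ring bonds of this step grow at one pace? The step runs `CC[C:1](CC)=[C:4]=O.FC(F)(F)[C:7]#[CH:8]>>CC[C:1]1(CC)[C:4](=O)[C:7](C(F)(F)F)=[CH:8]1`. As drawn, from left to right, this step is a [2+2] cycloaddition of a ketene with an alkyne to a cyclobutenone. Partner A is `CC[C:1](=[C:4]=O)CC`, which bears C1 and C4, and partner B is `[CH:8]#[C:7]C(F)(F)F`, which bears C7 and C8.

Start with the drawing. C1 carries two ethyl groups and is doubly bonded to C4, which carries the oxygen atom. C7 carries the trifluoromethyl group, C8 carries a hydrogen atom, and these two carbons are triply bonded. The product holds a four-membered ring. In it C1 is joined to C8 and C4 is joined to C7, so two bonds form, C1-C8 and C4-C7. C1-C4 drops to a single bond, and C7-C8 is drawn as a double bond in the product. The carbon with the two ethyl groups thus meets the alkyne carbon with the hydrogen, while the carbon with the oxygen meets the alkyne carbon with the trifluoromethyl group. What does the geometry look like at the saddle point? Which partner gives up electrons on the way there? What does it cost to bend each partner into shape?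

The lengths come first. The optimised transition state has 2.97 Å for C1-C8 and 1.74 Å for C4-C7 at the transition state. The path ends with a C1-C8 distance of 1.54 Å at the product end of the path and a C4-C7 distance of 1.50 Å.

Bond orders address the same question, and bond orders are Wiberg bond orders in the IAO basis and charges are IAO charges, at B3LYP-D3(BJ)/def2-SVP. In the calculation, the bond order of C4-C7 at the transition state, 0.54, is larger than that of C1-C8, 0.20. Expressed as progress, C1-C8 stands at 20% of its change in bond order at the transition state, and C4-C7 stands at 54% of its change in bond order. At the transition state, C1-C8 is less advanced than C4-C7. The two multiple bonds of the drawing show a bond order of 1.45 for C1-C4 at the transition state and a bond order of 2.32 for C7-C8. Over both forming bonds, on average the two forming bonds stand at 37% of their change in bond order, and the transition state is early.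

Now the electrons. Partner B has given up 0.09 e of charge at the transition state, and partner A has taken up 0.09 e of charge at the transition state. Within partner A, the calculation places a charge of -0.20 e on C1 at the reactant end of the path and then a charge of -0.07 e on C1 at the transition state. Its neighbour C4 has a charge of 0.40 e on C4 at the reactant end of the path and then a charge of 0.31 e on C4 at the transition state.

How high is the climb? For the energies, here the level is ωB97M-V/def2-TZVP//B3LYP-D3(BJ)/def2-SVP in the gas phase, energies are told in electronic energy and a barrier is measured from the separated molecules, save where something else is named. The calculation arrives at a barrier that comes to 32.0 kcal/mol above the separated molecules, in electronic energy at ωB97M-V/def2-TZVP//B3LYP-D3(BJ)/def2-SVP in the gas phase. As for the cost of bending, the 25.7 kcal/mol of electronic energy to distort partner A, the 8.7 kcal/mol of electronic energy to distort partner B and the electronic interaction energy of -11.1 kcal/mol between them add up to the barrier of 23.3 kcal/mol in electronic energy above the separated molecules at B3LYP-D3(BJ)/def2-SVP in the gas phase.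

Where does the step end? The ring closes at a -48.5 kcal/mol reaction energy between the separate, relaxed molecules of the two sides, in electronic energy at ωB97M-V/def2-TZVP//B3LYP-D3(BJ)/def2-SVP in the gas phase.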